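Before any number, the drawing has to be read, and only the drawing. The reactant `O=C1CC=C(F)CO1` is a six-membered ring with one oxygen in it. In the labelled form, `O=[C:6]1[CH2:1][CH:8]=[C:4](F)[CH2:7][O:5]1`, C6 is the carbonyl carbon of an ester group that lies within the ring, and the ring oxygen of that ester group is O5. The other ring neighbour of C6 is C1, a methylene group. C1 is bonded to C8, which carries one hydrogen and a double bond to C4. C4 carries the fluorine. C7, another methylene group, is bonded to C4 and to O5.

The products are carbon dioxide, `O=[C:6]=[O:5]`, made up of C6, O5 and the carbonyl oxygen, and `[CH2:1]=[CH:8][C:4](=[CH2:7])F`, a diene built from the remaining four carbons, with the fluorine still on C4. Two bonds break, C1-C6 and C7-O5. C1-C8 rises to a double bond, C4-C7 rises to a double bond, and O5-C6 rises to a double bond, while C8-C4 drops to a single bond.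

That is the whole of what the drawing grants. To say how far any of these bonds has got needs a yardstick: by bond order is meant the Wiberg bond order in the IAO basis, by charge the IAO charge. A sceptic then has several things to ask. Where on the path does the transition state lie? How high is it? Do the two bonds that break change together, or one after the other? Each question gets its own number, and energies need a convention: the level is B3LYP-D3(BJ)/def2-SVP in the gas phase and the energies are given in electronic energy, unless something else is named; a barrier is counted from the minimum at the reactant end of the path.

Start on the way up, and look at the two ring bonds that are to go. In the calculation, at 26% of the stretch of the path in which the bonds change the electronic energy at B3LYP-D3(BJ)/def2-SVP in the gas phase is 31.9 kcal/mol above the minimum at the reactant end of the path, with C1-C6 at 1.58 Å (bond order 0.89), C7-O5 at 1.90 Å (0.69).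

Next comes the top of the path, and the question of its place. The transition state comes at 51% of the stretch of the path in which the bonds change, and judged by how far the bond changes have come, the transition state is central. How high does the path reach? The computed profile has a barrier of 42.7 kcal/mol in electronic energy above the minimum at the reactant end of the path at B3LYP-D3(BJ)/def2-SVP in the gas phase. Beside it stands a barrier of 48.3 kcal/mol in electronic energy above the minimum at the reactant end of the path at ωB97M-V/def2-TZVP//B3LYP-D3(BJ)/def2-SVP in the gas phase.

Which of the two ring bonds has come further at the top? At the transition state, C7-O5 is further along than C1-C6.

Beyond the top, the same two bonds need checking on the way to carbon dioxide and the diene. On the descent of the computed path, at 76% of the stretch of the path in which the bonds change the electronic energy at B3LYP-D3(BJ)/def2-SVP in the gas phase is 32.1 kcal/mol above the minimum at the reactant end of the path, with C1-C6 at 2.06 Å (bond order 0.25), C7-O5 at 2.33 Å (0.07).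

The sequence is still open. Is there an intermediate between the ring and the two products? The path runs in one stage. And do C1-C6 and C7-O5 change together, or one after the other? Each bond can be timed on its own. C7-O5 reaches half of its change at 42% of the stretch of the path in which the bonds change, and C1-C6 reaches half of its change at 59% of that stretch. Along the path C7-O5 changes before C1-C6.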